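In `FC(F)(F)[CH2:2][C:1][Cl:9]>>FC(F)(F)/[CH:2]=[CH:1]/[Cl:9]`, the groups on the reacting atoms can be read directly from the left-hand side: C1 bears a chlorine atom, Cl9, and C2, next to it, bears a trifluoromethyl group. As drawn, from left to right, this step is a 1,2-shift of hydrogen in a singlet carbene.

The reactant is an open chain of three carbon atoms: the trifluoromethyl carbon, the methylene carbon C2, and C1. C1 is the carbene centre. As drawn, it has two bonds, one to C2 and one to Cl9, and it carries no hydrogen. C2 has four bonds: to the trifluoromethyl carbon, to C1, to H2, and to a second hydrogen that carries no label. The molecule has no ring and no formal charge. Its three fluorine atoms all stand on the trifluoromethyl carbon.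

The reacting atoms are C1, C2 and H2. The bond H2-C2 breaks. The new bond H2-C1 forms. The bond C2-C1 rises to a double bond. The trifluoromethyl carbon is attached by a single bond to C2 on both sides of the arrow, and none of its carbon-fluorine bonds is among those that change. The unnamed hydrogen remains on C2, and Cl9 remains on C1. In the product, C1 bears the former H2 and Cl9, while C2 bears one hydrogen and the trifluoromethyl group. As drawn, that group and Cl9 stand on opposite sides of the new double bond.

On geometries from B3LYP-D3(BJ)/def2-SVP throughout: electronic energies in the gas phase, with barriers from the reactant at its lowest located minimum. +1.0 kcal/mol: by so much this step's barrier moves from B3LYP-D3(BJ)/def2-SVP, 15.7 kcal/mol, to B3LYP-D3(BJ)/def2-TZVP, 16.7 kcal/mol. Over 117 steps of the class, computed alike, that change has a median of +1.0 kcal/mol; its middle eight tenths run from +0.3 kcal/mol to +1.8 kcal/mol: this step lies inside that span. For a next step of this class computed alike: add the class's median to the barrier at B3LYP-D3(BJ)/def2-SVP and allow for 0.8 kcal/mol: in eight of ten or more of these steps the sum lay that near the barrier at B3LYP-D3(BJ)/def2-TZVP. On this step itself 15.7 kcal/mol with the median added gives 16.7 kcal/mol, 0.0 kcal/mol from the 16.7 kcal/mol at B3LYP-D3(BJ)/def2-TZVP: within that allowance; with nothing added the two barriers lie 1.0 kcal/mol apart; this step is one of the 117 steps counted.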